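The same two molecules enter both paths, and the paths part only in how the ends of one molecule are matched with the ends of the other. One molecule is `C[C:4]#[N+:8][CH2-:3]`. It holds a chain of three atoms: C4 carries a methyl group and is triply bonded to N8, N8 bears a formal positive charge, and C3 is a methylene end with a formal negative charge. The other molecule is the alkene `CCC/[CH:6]=[CH:9]/C`, whose double bond joins C6, which carries the propyl chain, to C9, which carries a methyl group. Two new carbon-carbon bonds must form on either path, one at C4 and one at C3, and the alkene offers two different ends to receive them.

Path 2 joins C4 to C6 and C3 to C9: `C[C:4]#[N+:8][CH2-:3].CCC/[CH:6]=[CH:9]/C>>CCC[C@@H:6]1[C:4](C)=[N:8][CH2:3][C@H:9]1C`. Path 1 joins C4 to C9 and C3 to C6: `C[C:4]#[N+:8][CH2-:3].CCC/[CH:6]=[CH:9]/C>>CCC[C@@H:6]1[CH2:3][N:8]=[C:4](C)[C@H:9]1C`. Each drawn product holds a five-membered ring with one nitrogen in it, and both products are neutral. In `CCC[C@@H:6]1[C:4](C)=[N:8][CH2:3][C@H:9]1C`, C4 is double-bonded to N8 and single-bonded to the propyl-bearing C6. In `CCC[C@@H:6]1[CH2:3][N:8]=[C:4](C)[C@H:9]1C`, C4 is double-bonded to N8 and single-bonded to the methyl-bearing C9, while C3 is bonded to C6. On both paths, C6-C9 drops to a single bond.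

The two products thus differ only in which alkene carbon is bonded to which end of the chain, and that leaves several matters open. How far have the two new bonds come at each transition state? How high is each barrier? Do the charges on the reacting carbons set the two saddle points apart? Before these are taken up, one convention is needed: bond orders are Wiberg bond orders in the IAO basis and charges are IAO charges, at B3LYP-D3(BJ)/def2-SVP.

Path 2 comes first. Its optimised saddle point holds both forming bonds, and C3-C9 at the transition state of path 2, 2.51 Å, is longer than C4-C6, 2.41 Å. How do the two bonds compare in progress? At the transition state of path 2, C3-C9 and C4-C6 are about equally far along. Path 1 presents the other pairing of the same atoms. Here, C3-C6 at the transition state of path 1, 2.50 Å, is longer than C4-C9, 2.42 Å, and in the calculation C3-C6 and C4-C9 are about equally far along at the transition state of path 1. As for the place of each saddle point along its path, the transition state is early in both paths.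

The next question is the height of each barrier. For the energies, the level is ωB97M-V/def2-TZVP//B3LYP-D3(BJ)/def2-SVP in the gas phase, the energies are given in electronic energy and a barrier is counted from the separated molecules, unless something else is named. On these terms, the barrier in electronic energy above the separated molecules at ωB97M-V/def2-TZVP//B3LYP-D3(BJ)/def2-SVP in the gas phase on path 1, 8.9 kcal/mol, and that on path 2, 8.9 kcal/mol, are about the same. Expressed as a gap, the barrier in electronic energy above the separated molecules at ωB97M-V/def2-TZVP//B3LYP-D3(BJ)/def2-SVP in the gas phase of path 2 and that of path 1 lie 0.0 kcal/mol apart, which counts as about the same. The verdict of the calculation is plain: path 1 and path 2 lie too close to name a winner. The ring products stand at the other end of each path. For these two isomers, the reaction energy in electronic energy between the separate, relaxed molecules of the two sides at ωB97M-V/def2-TZVP//B3LYP-D3(BJ)/def2-SVP in the gas phase on path 1, -77.4 kcal/mol, and that on path 2, -77.3 kcal/mol, are about the same.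

What, then, of the charges? Begin with the two ends of the chain, C4 and C3, where the two paths are about the same in the charge on C4 and the charge on C3, all at the transition state. The alkene carbons are where the paths part, C6 bonding to C4 on one path and to C3 on the other. What charges do these two atoms carry at each saddle point? Path 2 has C6 with a charge of -0.15 e at the transition state of path 2 and C9 with a charge of -0.16 e. Path 1 has C9 with a charge of -0.14 e at the transition state of path 1 and C6 with a charge of -0.17 e.

A final question concerns the level used for the geometries: how do the two barriers stand there? The barrier in electronic energy above the separated molecules at B3LYP-D3(BJ)/def2-SVP in the gas phase on path 1, 6.1 kcal/mol, and that on path 2, 6.1 kcal/mol, are about the same.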